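Exam question: for the step `C[C:7](C)=[N+:5]=[N-:9].c1cncc(C[C:2]#[CH:4])c1>>C[C:7]1(C)[N:5]=[N:9][CH:4]=[C:2]1Cc1cccnc1`, describe how the bonds change along the path and give its barrier.

The ring in which the bonds change holds five atoms: C7, N5 and N9 from the diazo compound, C2 and C4 from the alkyne. As drawn, from left to right, this step is a 1,3-dipolar cycloaddition of a diazo compound to an alkyne.

In `C[C:7](C)=[N+:5]=[N-:9]`, the three atoms C7, N5 and N9 form a chain with N5 in the middle. C7 carries two methyl groups and a double bond to N5. N5 bears the positive formal charge and a double bond to N9, the terminal nitrogen, which bears the negative formal charge. In `[CH:4]#[C:2]Cc1cccnc1`, C2 and C4 share a triple bond. C4 is the terminal carbon and carries a hydrogen; C2 carries a methylene group, and that group leads to a ring of six atoms, one of them nitrogen.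

Two bonds form, C7-C2 and N9-C4, so the pair N5 and N9 ends up between C7 and C4. In the drawn product C7-N5 drops to a single bond and C2-C4 drops to a double bond. N5 and N9 stand neutral in that ring, joined by a double bond, and C7 keeps both methyl groups. The methylene group stays on C2.

For the numbers that come next, unless the sentence names something else, read every energy as electronic energy at B3LYP-D3(BJ)/def2-SVP in the gas phase and every barrier as measured from the complex of the two partners, and the bond orders are of Wiberg's kind, in the IAO basis and the charges are IAO charges. The pairs to watch are C7 with C2 and N9 with C4: 24% of the way along the stretch of the path in which the bonds change, the electronic energy at B3LYP-D3(BJ)/def2-SVP in the gas phase lies 17.0 kcal/mol above the complex of the two partners; C7-C2 measures 2.43 Å (bond order 0.18), N9-C4 measures 2.36 Å (0.18).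

Where does the transition state lie? The transition state lies at 33% of the stretch of the path in which the bonds change. How high is it? The climb comes out as an 18.1 kcal/mol barrier above the complex of the two partners, in electronic energy at B3LYP-D3(BJ)/def2-SVP in the gas phase. Beside it stands a 19.3 kcal/mol barrier above the complex of the two partners, in electronic energy at ωB97M-V/def2-TZVP//B3LYP-D3(BJ)/def2-SVP in the gas phase.

How far have the two forming bonds come at the transition state? Early or late is judged here by the bond orders: on average the two forming bonds have come 26% of their way at the transition state (early under 40%, late over 60%), which makes it early; the place on the way, in per cent of the stretch, is a second measure. Along the path the bonds change in one stage.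

Back to C7-C2 and N9-C4: 100% of the way along the stretch of the path in which the bonds change, the electronic energy at B3LYP-D3(BJ)/def2-SVP in the gas phase lies 42.8 kcal/mol below the complex of the two partners; C7-C2 measures 1.58 Å (bond order 0.96), N9-C4 measures 1.53 Å (1.02). At 100% of that stretch the path is not yet at its end: the energy there lies 6.1 kcal/mol above the minimum at the product end of the path. The calculation finds a -48.9 kcal/mol reaction energy between the minima at the two ends of the path, in electronic energy at B3LYP-D3(BJ)/def2-SVP in the gas phase.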